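What sits on the reacting atoms, before anything is claimed about them? The step as drawn is `C=C/[CH:5]=[N+:1](/C)[O-:3].O=[N+]([O-])/[CH:4]=[CH:7]/C(F)(F)F>>C=C[C@@H:5]1[N:1](C)[O:3][C@@H:7](C(F)(F)F)[C@@H:4]1[N+](=O)[O-]`. On the left, C5 carries a vinyl group and is double-bonded to N1, which carries a methyl group, the positive charge and the negatively charged O3. In the other molecule, C4 carries the nitro group, C7 carries the trifluoromethyl group, and the two carbons are joined by a double bond. On the right, C5-C4 and O3-C7 are new bonds, while C5-N1 and C4-C7 each drop to a single bond. The product holds a five-membered ring of C5, N1, O3, C7 and C4.

The step drawn here, read from left to right, is a 1,3-dipolar cycloaddition of a nitrone to an alkene.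

What might one expect from these structures alone? The forecaster reasoned that the nitro and trifluoromethyl groups would pull down the empty orbital of the alkene. It expected the vinyl group to lift the filled orbital of the nitrone somewhat. The forecaster concluded that this pairing would keep the barrier down. On the energy released, the forecaster reasoned that trading two pi bonds for two sigma bonds would give a gain. It expected the loss of conjugation in both molecules to reduce that gain.

Before any number can test this, what is being counted has to be fixed. The setting, unless another is named: electronic energy, ωB97M-V/def2-TZVP//B3LYP-D3(BJ)/def2-SVP, the gas phase, with a barrier measured from the separated molecules.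

How high, then, is the saddle point of this exo approach? The exo transition state has a barrier that comes to 3.2 kcal/mol in electronic energy above the separated molecules at ωB97M-V/def2-TZVP//B3LYP-D3(BJ)/def2-SVP in the gas phase. The blind forecast of 12.0 kcal/mol for the barrier in electronic energy above the separated molecules at ωB97M-V/def2-TZVP//B3LYP-D3(BJ)/def2-SVP in the gas phase turned out 8.8 kcal/mol too high.

What does a bare electronic energy leave out? The vibrations come next. The calculation arrives at a barrier that comes to 4.6 kcal/mol in electronic energy with zero-point energy above the separated molecules at ωB97M-V/def2-TZVP//B3LYP-D3(BJ)/def2-SVP in the gas phase. Going from electronic energy to electronic energy with zero-point energy at B3LYP-D3(BJ)/def2-SVP in the gas phase raises the barrier, counted from the separated molecules, by 1.4 kcal/mol.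

And the enthalpy? The next figure is a barrier that comes to 3.9 kcal/mol in enthalpy above the separated molecules at ωB97M-V/def2-TZVP//B3LYP-D3(BJ)/def2-SVP in the gas phase. Going from electronic energy to enthalpy at B3LYP-D3(BJ)/def2-SVP in the gas phase moves the barrier, counted from the separated molecules, by 0.7 kcal/mol: the two values count as about the same.

The sharper question is what free energy does to the climb. The harmonic treatment yields a barrier that comes to 18.8 kcal/mol in free energy (harmonic, 1 atm) above the separated molecules at ωB97M-V/def2-TZVP//B3LYP-D3(BJ)/def2-SVP in the gas phase. Going from electronic energy to free energy (harmonic, 1 atm) at B3LYP-D3(BJ)/def2-SVP in the gas phase raises the barrier, counted from the separated molecules, by 15.6 kcal/mol.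

Can the soft vibrations be trusted as harmonic? A further treatment takes each vibration's entropy between that of a harmonic oscillator and that of a free rotor, closer to the rotor the softer the vibration, and leaves the other vibrational terms harmonic. This treatment leads to a barrier that comes to 19.2 kcal/mol in free energy (low modes after Grimme, 1 atm) above the separated molecules at ωB97M-V/def2-TZVP//B3LYP-D3(BJ)/def2-SVP in the gas phase. Going from electronic energy to free energy (low modes after Grimme, 1 atm) at B3LYP-D3(BJ)/def2-SVP in the gas phase raises the barrier, counted from the separated molecules, by 16.0 kcal/mol.

The standard state is still open. Under the molar standard state, the harmonic treatment ends at a barrier that comes to 17.0 kcal/mol in free energy (harmonic, 1 M) above the separated molecules at ωB97M-V/def2-TZVP//B3LYP-D3(BJ)/def2-SVP in the gas phase. Going from electronic energy to free energy (harmonic, 1 M) at B3LYP-D3(BJ)/def2-SVP in the gas phase raises the barrier, counted from the separated molecules, by 13.8 kcal/mol. With Grimme's low modes, the same standard state leads to a barrier that comes to 17.3 kcal/mol in free energy (low modes after Grimme, 1 M) above the separated molecules at ωB97M-V/def2-TZVP//B3LYP-D3(BJ)/def2-SVP in the gas phase. Going from electronic energy to free energy (low modes after Grimme, 1 M) at B3LYP-D3(BJ)/def2-SVP in the gas phase raises the barrier, counted from the separated molecules, by 14.1 kcal/mol.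

Where does the step lead? The path ends with a reaction energy of -23.5 kcal/mol in electronic energy between the minima at the two ends of the path at ωB97M-V/def2-TZVP//B3LYP-D3(BJ)/def2-SVP in the gas phase. The calculation also records a reaction energy of -13.8 kcal/mol in electronic energy between the minima at the two ends of the path at B3LYP-D3(BJ)/def2-SVP in the gas phase. The two sides yield a reaction energy of -31.6 kcal/mol in electronic energy between the separate, relaxed molecules of the two sides at ωB97M-V/def2-TZVP//B3LYP-D3(BJ)/def2-SVP in the gas phase. The blind forecast of -26.0 kcal/mol for the reaction energy in electronic energy between the separate, relaxed molecules of the two sides at ωB97M-V/def2-TZVP//B3LYP-D3(BJ)/def2-SVP in the gas phase turned out 5.6 kcal/mol too high.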